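As drawn, the dipole `N#C[C:9]#[N+:1][O-:3]` carries a cyano group on C9, which is joined to N1 and, through it, to the oxide oxygen O3. The alkene `[CH2:4]=[C:7](OC(C)=O)C(=O)OC` has an unsubstituted methylene end at C4, while C7 bears both a methyl ester group and an acetoxy group. In the product `COC(=O)[C@@:7]1(OC(C)=O)[CH2:4][C:9](C#N)=[N:1][O:3]1` two new bonds, C9-C4 and O3-C7, close a five-membered ring, and C7 becomes its quaternary carbon.

The forecaster reasoned that the cyano group makes C9 strongly electrophilic. It reasoned that the acetoxy oxygen feeds electron density toward C4, and that the ester group on C7 would pull the other way at a position of smaller electronic demand. The forecaster judged the pairing reasonably matched, though the two substituents on C7 were expected to add some cost at the bond to oxygen. The s-cis arrangement was expected to cost something through the nearness of the ester carbonyl oxygen to O3. For the reaction energy the forecaster argued that trading pi bonds for two sigma bonds should release much energy, and that the substituted alkene carbon would trim the gain somewhat.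

A convention is needed at this point: the level is ωB97M-V/def2-TZVP//B3LYP-D3(BJ)/def2-SVP in the gas phase and the energies are given in electronic energy, unless something else is named; a barrier is counted from the separated molecules. For the s-cis saddle point the calculation gives an 11.0 kcal/mol barrier in electronic energy above the separated molecules at ωB97M-V/def2-TZVP//B3LYP-D3(BJ)/def2-SVP in the gas phase. On the height of this step, the blind forecast of 12.0 kcal/mol for the barrier in electronic energy above the separated molecules at ωB97M-V/def2-TZVP//B3LYP-D3(BJ)/def2-SVP in the gas phase was 1.0 kcal/mol too high, which counts as a hit. The cycloaddition ends with a reaction energy in electronic energy between the separate, relaxed molecules of the two sides at ωB97M-V/def2-TZVP//B3LYP-D3(BJ)/def2-SVP in the gas phase that comes to -54.8 kcal/mol. The blind forecast of -40.0 kcal/mol for the reaction energy in electronic energy between the separate, relaxed molecules of the two sides at ωB97M-V/def2-TZVP//B3LYP-D3(BJ)/def2-SVP in the gas phase was 14.8 kcal/mol too high.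

The starting point of the count is the next variable. With the other zero, the same saddle point stands as an 18.3 kcal/mol barrier in electronic energy above the complex of the two partners at ωB97M-V/def2-TZVP//B3LYP-D3(BJ)/def2-SVP in the gas phase. At the geometry's own level, counted from the complex of the two partners the barrier in electronic energy at B3LYP-D3(BJ)/def2-SVP in the gas phase is 9.4 kcal/mol higher than counted from the separated molecules. One caution: in a basis of this size each partner borrows the other's basis functions once the two are close, which lowers the complex and the transition state by a few kcal/mol against the separated molecules (basis-set superposition).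

The level of theory can then be varied on fixed geometries: with the saddle point and the minima on both sides kept as optimised at B3LYP-D3(BJ)/def2-SVP, the barrier in electronic energy above the separated molecules in the gas phase comes to 6.8 kcal/mol at B3LYP-D3(BJ)/def2-SVP, 5.1 kcal/mol at B3LYP-D3(BJ)/6-31G(d), 7.1 kcal/mol at PBE0-D3(BJ)/def2-SVP, 11.8 kcal/mol at ωB97X-D/6-311+G(d,p) and 11.0 kcal/mol at ωB97M-V/def2-TZVP. Against the geometry's own level, going from B3LYP-D3(BJ)/def2-SVP to ωB97X-D/6-311+G(d,p)//B3LYP-D3(BJ)/def2-SVP, in electronic energy in the gas phase, raises the barrier, counted from the separated molecules, by 5.0 kcal/mol. Among the double-zeta alternatives, going from B3LYP-D3(BJ)/def2-SVP to PBE0-D3(BJ)/def2-SVP//B3LYP-D3(BJ)/def2-SVP, in electronic energy in the gas phase, moves the barrier, counted from the separated molecules, by 0.3 kcal/mol, which counts as about the same, and going from B3LYP-D3(BJ)/def2-SVP to B3LYP-D3(BJ)/6-31G(d)//B3LYP-D3(BJ)/def2-SVP, in electronic energy in the gas phase, lowers the barrier, counted from the separated molecules, by 1.7 kcal/mol.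

The medium comes at the end. For the polar solvent, going from the gas phase to a conductor-like polarizable continuum model of acetonitrile at B3LYP-D3(BJ)/def2-SVP, in electronic energy, raises the barrier, counted from the separated molecules, by 1.7 kcal/mol, and going from the gas phase to the SMD (solvation model based on density) continuum model of acetonitrile at B3LYP-D3(BJ)/def2-SVP, in electronic energy, raises the barrier, counted from the separated molecules, by 1.3 kcal/mol. For the other medium, going from the gas phase to a conductor-like polarizable continuum model of toluene at B3LYP-D3(BJ)/def2-SVP, in electronic energy, moves the barrier, counted from the separated molecules, by 0.9 kcal/mol, which counts as about the same, and going from the gas phase to the SMD (solvation model based on density) continuum model of toluene at B3LYP-D3(BJ)/def2-SVP, in electronic energy, raises the barrier, counted from the separated molecules, by 1.3 kcal/mol.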